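Bonds to make and break, by label, in `C[C:9](=[CH2:5])[CH-:4][N+:3]#[C:8]c1ccc(C(F)(F)F)cc1>>C[C:9]1=[CH:4][N:3]=[C:8](c2ccc(C(F)(F)F)cc2)[CH2:5]1`: C8-C5 is the new one, while C4-C9, C8-N3 and C9-C5 change their drawn order.

The step drawn here, read from left to right, is a 1,5-electrocyclisation of a C-vinyl nitrile ylide.

Left side first. The reactant is an open chain with a plus charge on N3 and a minus charge on C4. Walking along it: C5 is a methylene end, double-bonded to C9. C9 carries a methyl group and has a single bond to C4. C4 carries one hydrogen and the minus charge, and has a single bond to N3. N3 carries no substituent and is triple-bonded to C8. C8 carries a phenyl ring, and that ring has a trifluoromethyl group para to the point of attachment. So the chain to be closed runs through five atoms, C5, C9, C4, N3 and C8, with C5 and C8 as its two ends.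

Right side. The product, `C[C:9]1=[CH:4][N:3]=[C:8](c2ccc(C(F)(F)F)cc2)[CH2:5]1`, has no formal charges, and its ring has five members, four carbons and one nitrogen. Going round it: C9, C4, N3, C8, C5 and back to C9.

Bookkeeping, bond by bond. C8-C5 forms and closes the ring. It is the one bond that forms, and none breaks. C9-C5 drops to a single bond. C4-C9 rises to a double bond. C8-N3 goes from triple as drawn to double as drawn. C4-N3 is drawn single on both sides.

Now the groups at those atoms in the product. C5 keeps both its hydrogens and is now a methylene group between C8 and C9. C9 keeps its methyl group, and C4 keeps its one hydrogen. C8 keeps the phenyl ring with its trifluoromethyl group, and N3 is bonded to ring atoms alone. No hydrogen moves anywhere in this step, so the atoms on each side of the arrow are the same, and the whole change lies in the bonds listed above.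

A bond's progress is the share made of its change in Wiberg bond order from end to end of the path; the energies, electronic, in the gas phase, at B3LYP-D3(BJ)/def2-SVP, count from the minimum at the reactant end of the path. 11.1 kcal/mol up to the saddle point, -45.0 kcal/mol from end to end of the path. The saddle point has C8-C5 at 2.45 Å (bond order 0.31). The forming bond has come 25% of its way at the saddle point; the 65 steps of its class computed alike show a median of 25%, eight of ten between 24% and 25%: this step lies at the upper edge of that span, within a point of its end. Up to a reaction energy of -42.9 kcal/mol, their median, these steps make up the more downhill half, with saddle points at a median of 24%; the other half at 25%: within a point of each other: in this class the two halves do not part; this step is of the more downhill half. Beside two other classes computed alike, from the most downhill on, each with its median reaction energy and the median of how far the bonds have come at its saddle points: this step's own class, 65 steps: -42.9 kcal/mol, 25%; 132 steps of the kind a Chapman rearrangement: -18.7 kcal/mol, 46%; 54 steps of the kind a [2+2] cycloreversion of a 4-alkylidene beta-lactone to two ketenes: +24.5 kcal/mol, 57%. On a next step of this step's class allow for one point to either side of the class's median: eight of ten or more of its steps lie within that. This step's reaction energy is better taken from ωB97M-V/def2-TZVP, which on the same geometries gives -52.2 kcal/mol. At ωB97M-V/def2-TZVP the median reaction energy for this step's class would be about -51 kcal/mol in place of -42.9 kcal/mol.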